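Bonds to make and break in `c1cc([C:5]#[C:8][CH2:3][O:9][CH:1]=[CH2:4])co1>>c1cc([C:5]([CH2:4][CH:1]=[O:9])=[C:8]=[CH2:3])co1`: C4-C5 has to form and O9-C3 has to break. The step drawn here, read from left to right, is a propargyl Claisen-type [3,3]-sigmatropic rearrangement to an allene. One molecule goes in and one comes out, an isomer of the reactant. The reactant is an ether, with O9 joining two carbon chains. On one side of O9 stands a vinyl group: C1 bears one hydrogen and has a double bond to C4, a methylene end. On the other side stands the methylene carbon C3, bonded to the alkyne carbon C8. C8 has a triple bond to C5, and C5 carries a furan ring through the ring's beta carbon. The furan is a five-membered ring with one oxygen of its own, a different atom from O9, and no bond of that ring changes in this step. Read along the chain, the atoms run C4, C1, O9, C3, C8, C5, so the two atoms of the new bond are the two ends of this chain. At the saddle point the reacting atoms form a ring of six atoms, and these six are its members. Besides the new bond and the broken one, four bonds change order in the same step. C1-O9 rises to a double bond, C3-C8 rises to a double bond, C4-C1 drops to a single bond, and C8-C5 drops to a double bond. New in the product are an aldehyde group at C1 and an allene running C5, C8, C3, with C5 bearing the furan ring and the methylene carbon C4. The geometries come from B3LYP-D3(BJ)/def2-SVP; the barriers, electronic energies in the gas phase, count from the reactant at its lowest located minimum. At B3LYP-D3(BJ)/def2-SVP this step's barrier is 29.4 kcal/mol, at B3LYP-D3(BJ)/def2-TZVP 28.1 kcal/mol: a move by -1.3 kcal/mol. Eight of ten of the 112 steps of its class computed alike show a move between -1.8 kcal/mol and +0.3 kcal/mol, with a median of -1.1 kcal/mol: this step lies inside that span. The barrier at B3LYP-D3(BJ)/def2-SVP with the class's median added came within 1.4 kcal/mol of the barrier at B3LYP-D3(BJ)/def2-TZVP in eight of ten or more of these steps: allow for as much on a next step of the class. Held against this step: the sum, 28.3 kcal/mol, lies 0.2 kcal/mol from the barrier at B3LYP-D3(BJ)/def2-TZVP, 28.1 kcal/mol: inside the allowance.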